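Notes to self on this step: `c1c2nc(-c3nonc3N)n(CC(N[c:2]3ccc[c:7](Br)[cH:1]3)=O)c2ccc1.[CH3:4]>>C(C(N[C:2]1[C@@H:1]([C:7](C=CC=1)Br)[CH3:4])=O)n1c(-c2c(non2)N)nc2ccccc21`.

The forecaster thought first that the ring would give up its aromatic character and that the new sigma bond would largely repay that loss. The change drawn is an attack of a small carbon radical at a ring carbon of a six-membered aromatic ring. On the drawing, one bond forms, C1-C4, and none breaks. C1 bears hydrogen and stands between C2, which carries the amide nitrogen, and C7, which carries the bromine. In the drawn product, C1 carries the methyl carbon C4 and its hydrogen, and the unpaired electron is drawn on C7.

The forecaster judged the methyl radical reactive and nearly neutral in polarity, so it expected an early transition state with the ring only modestly distorted. The forecaster assumed the electronic barrier for addition to plain benzene as a base. Attack at C1 should place unpaired spin on C2, on C7 and on the carbon para to C1. The forecaster reasoned that the amide nitrogen could delocalise that spin through its lone pair and that the bromine could offer a small stabilisation. Both effects should lower the barrier slightly. The flanking groups should barely interfere with the incoming methyl, and the distant benzimidazole and oxadiazole units should have little direct influence. The forecaster reasoned that two species becoming one would cost translational and rotational entropy and that this would add heavily to the free energy barrier. The large flexible substrate should change that penalty only slightly, and the new low modes of the transition state should offset a small part of it. The forecaster concluded that these terms would fix the free energy barrier and that the early transition state would have a long C1-C4 distance.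

For the calculation, the measure is gas-phase free energy (298 K and 1 atm, low modes after Grimme), from the isolated molecules. Both energies and geometries were obtained with the neural network potential OrbMol v2.

The step carries a barrier of 16.7 kcal/mol. The blind forecast of 15.5 kcal/mol for the barrier turned out 1.2 kcal/mol too low. Next comes a -7.0 kcal/mol reaction energy between the separate, relaxed molecules of both sides. A single starting conformer lies behind the barrier.

Now the geometry, picture by picture. The two ring bonds at C1 come first. The reactant has C7-C1 of length 1.38 Å at the reactant end and a C2-C1 distance of 1.39 Å at the reactant end of the path. The transition state has C7-C1 measuring 1.40 Å in the transition structure and a C2-C1 distance of 1.42 Å at the transition state. The product has C7-C1 measuring 1.50 Å at the product end of the path and a C2-C1 distance of 1.51 Å at the end of the path.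

Then the new bond. The product shows C1-C4 at 1.55 Å in the path's last minimum, and the saddle point shows C1-C4 at 2.20 Å at the saddle. The forecast of 2.29 Å for C1-C4 turned out 0.09 Å too long. The potential imitates ωB97M-V/def2-TZVPD. The energy of the separated reactants was raised by four tenths of a kcal/mol, to agree with DFT on similar steps.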